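I read the drawing before anything else. The reactant is `[H]/[N:5]=[N:2]/C(C)[CH2:6][OH:3]`. N5 and N2 are joined by a double bond. N5 carries one hydrogen. N2 is bonded to a carbon that bears a methyl group, and that same carbon is bonded to C6. C6 carries H6 and the hydroxyl oxygen O3. O3 carries H3.

Now the product, `CC([CH:6]=[O:3])[NH:2][NH2:5]`. The former H6 sits on N2. The former H3 sits on N5. I write down the changes. C6-H6 breaks. O3-H3 breaks. N2-H6 forms. N5-H3 forms. N2-N5 drops to a single bond. C6-O3 rises to a double bond. The carbon skeleton is the same on both sides. The methyl group is not on the reacting carbon, C6. The reacting atoms form a ring of six atoms at the saddle point.

What would one expect with only the drawings in hand? The forecaster reasoned that H3 is a proton handed from oxygen to a nitrogen lone pair and should be the easy transfer. It expected the oxygen-hydrogen bond to be stretched but largely intact at the saddle point. The forecaster thought that H6 is the demanding hydrogen, because it would have to bridge from C6 to a nitrogen only one carbon away. It expected positive character to build at C6 as H6 leaves, and it reasoned, mistakenly, that the oxygen could stabilise this only as H3 departs; a hydroxyl lone pair can already do so with the proton in place, though less strongly. The forecaster concluded that the oxygen-hydrogen cleavage should therefore be further along than the carbon-hydrogen cleavage at the saddle point. It also expected the short bridge for H6 to make the barrier higher than that of a simple proton shift.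

The saddle point and the energies are the RGD1 data set's: electronic energies at B3LYP-D3/TZVP in the gas phase, each side as the set optimised it. The set assigned the saddle point to this reaction with a trained classifier and reports no path followed from it at a DFT level. Bond orders (Wiberg, IAO basis) and IAO charges are ours, at B3LYP-D3(BJ)/def2-SVP on the set's geometries. The set lists the step the other way round, so the barrier at the set's level is counted from the set's energies of the saddle point and of the side told here as the reactant.

I take the geometry next. The optimised saddle point has C6-H6 at 1.31 Å and O3-H3 at 1.76 Å and N2-H6 at 1.60 Å and N5-H3 at 1.05 Å at the transition state. On the carbon side, the forecast of 1.30 Å for C6-H6 came out 0.01 Å too short, which counts as a hit. For the hydroxyl hydrogen, the forecast of 1.25 Å for O3-H3 came out 0.51 Å too short.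

How far has each bond come? I check H3 and find that O3-H3 has made 87% of its change in bond order, and N5-H3 has made 85% of its change in bond order. I check H6 and find that C6-H6 has made 41% of its change in bond order, and N2-H6 has made 33% of its change in bond order. The blind forecast that O3-H3 would be further along than C6-H6 at the transition state holds: at the transition state, C6-H6 is less advanced than O3-H3. The two nitrogens share a bond order of 1.39 for N2-N5 at the transition state, and beside it stands a bond order of 1.38 for C6-O3. Where does the saddle point sit between the two sides? In the calculation on average the four forming and breaking bonds stand at 62% of their change in bond order, and the transition state is late.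

Only now the energies. The climb comes out as a barrier of 48.5 kcal/mol above the reactant. As to that height, the blind forecast of 45.0 kcal/mol for the barrier came out 3.5 kcal/mol too low. Comparing the two sides gives a -5.0 kcal/mol reaction energy. The way back faces a 53.4 kcal/mol reverse barrier above the product.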